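`N=[C:9]=[O:6].C=[CH:3][NH:7]O`

How high is the barrier for moving C3 from N7 onto O6, and what does the transition state look like?

The forecaster thought of a concerted four-centre shift on seeing these structures. Let us read the drawing next. Partner A is `N=[C:9]=[O:6]`, which bears O6 and C9, and partner B is `C=[CH:3][NH:7]O`, which bears C3 and N7. In partner B, C3 is bonded to N7 and joined to a methylene end by a double bond, and N7 carries the hydroxyl group. In partner A, C9 stands between O6 and a nitrogen, doubly bonded to each. In the product, N7-C9 and C3-O6 are new bonds, N7-C3 is lost, and C9-O6 drops to a single bond. The transition state has a ring of four atoms: N7, C3, O6 and C9.

What would that ask of the molecules? The forecaster argued that a shift through four centres would overlap poorly. It reasoned that the bond from C3 to N7 would be strong and that a vinyl group moving through C3 could give no help from its pi system. Those two points should push the barrier up. Some relief should come from nitrogen attacking C9, which the forecaster judged to be the easy part. The forecaster pictured a fairly symmetric arrangement around C3, with C3-O6 partly made and N7-C3 partly broken. Those two bonds were expected to stretch to a like length. The forecaster concluded that such evenly developed bonds and a reaction neither strongly exothermic nor strongly endothermic would put the transition state in the middle of the path.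

Now to the calculation, and to how its energies are counted: barriers are counted from the separated molecules; unless something else is named they are given in electronic energy, in the gas phase, at M06-2X/def2-TZVP//B3LYP-D3(BJ)/def2-SVP. How high is the climb? With the saddle point and the minima on both sides kept as optimised at B3LYP-D3(BJ)/def2-SVP, the barrier in electronic energy above the separated molecules in the gas phase comes to 61.8 kcal/mol at B3LYP-D3(BJ)/def2-SVP, 63.0 kcal/mol at ωB97M-V/def2-TZVP and 64.9 kcal/mol at M06-2X/def2-TZVP. The blind forecast of 48.0 kcal/mol for the barrier in electronic energy above the separated molecules at M06-2X/def2-TZVP//B3LYP-D3(BJ)/def2-SVP in the gas phase came out 16.9 kcal/mol too low.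

Turning to what the two partners pay for that shape, the electronic distortion energy of partner B at B3LYP-D3(BJ)/def2-SVP in the gas phase, 64.0 kcal/mol, is larger than that of partner A, 39.2 kcal/mol. Against those costs stands an electronic interaction energy of -41.4 kcal/mol between the two distorted partners at the transition state at B3LYP-D3(BJ)/def2-SVP in the gas phase.

The saddle point itself has a single imaginary frequency of 619i cm-1. In that motion, C3-O6 makes up 58% of the stretching of the three forming and breaking bonds in the imaginary mode, and N7-C3 makes up 37% of the stretching of the three forming and breaking bonds in the imaginary mode. N7-C9 makes up 5% of the stretching of the three forming and breaking bonds in the imaginary mode.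

On the nitrogen side, the optimised structures have N7-C3 at 1.40 Å at the reactant end of the path and N7-C3 at 1.81 Å at the transition state. The forecast of 1.95 Å for N7-C3 came out 0.14 Å too long, which counts as a hit. On the oxygen side, the calculation has C3-O6 at 1.37 Å at the product end of the path and C3-O6 at 1.80 Å at the transition state. The forecast of 1.95 Å for C3-O6 came out 0.15 Å too long, which counts as a hit. The saddle point also has N7-C9 at 1.50 Å.

To say how far each bond has come, note that charges are IAO charges and bond orders are Wiberg bond orders in the IAO basis, at B3LYP-D3(BJ)/def2-SVP. Between the partners, partner A has taken up 0.28 e of charge at the transition state, and partner B has given up 0.28 e of charge at the transition state. The three bonds in question carry a bond order of 0.84 for N7-C9 at the transition state, a bond order of 0.49 for C3-O6 and a bond order of 0.54 for N7-C3. The link between C9 and O6 shows a bond order of 1.24 for C9-O6.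

Measured against the two ends of the path, N7-C9 has made 80% of its change in bond order, and C3-O6 has made 48% of its change in bond order. N7-C3 has made 52% of its change in bond order, and the three forming and breaking bonds have made 60% of their change in bond order on average. Comparing the two bonds at C3, at the transition state, N7-C3 and C3-O6 are about equally far along. The structure has a synchronicity of 0.84 at the transition state.

Now the place of the saddle point on the path: the blind forecast that the transition state would be central holds: the transition state is central.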